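Start with what is drawn. In the reactant `[H]/N=[C:1](/C)[N:7](N)[C:5](/C=N/[H])=[CH2:8]`, N7 carries three things: an amino group, the carbon C1, and the carbon C5. C1 is the carbon of a carbon-nitrogen double bond and also bears a methyl group. C5 holds an imine arm and is doubly bonded to the terminal methylene carbon C8. In the product `[H]/N=[C:1](/C)[CH2:8][C:5](/C=N/[H])=[N:7]/N`, C1 has moved. The bond C1-C8 forms and the bond N7-C1 breaks. N7-C5 rises to a double bond, and C5-C8 drops to a single bond. C8 is now a methylene link between C1 and C5, and N7 keeps its amino group. The reacting atoms C1, N7, C5 and C8 form a ring of four atoms at the transition state.

What would one expect from these drawings alone? The forecaster reasoned that a shift across four centres would have to lean on the polarity of the two partners. It thought of C8 as the nucleophilic end, fed by the lone pair on N7, and it thought of C1 as the electrophilic carbon. The forecaster therefore expected C8 to reach for C1 at the outset, so that C1 would for a while be bound to both N7 and C8. The forecaster expected N7 to let go of C1 only once the new carbon-carbon bond was there. To the forecaster the path would have one transition state but two recognisable stages. The transition state should sit in the middle of the path, in the forecaster's view. On the height, the forecaster argued that the four-centre geometry, the lost conjugation and the charge separation would make the hill steep, while the push from nitrogen and the acceptor quality of C1 should keep it from being extreme.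

Now follow the computed path from the reactant end. Two conventions come beforehand: energies are given in electronic energy at B3LYP-D3(BJ)/def2-SVP in the gas phase, unless something else is named, and a barrier is counted from the minimum at the reactant end of the path, and the bond orders are of Wiberg's kind, in the IAO basis. The place to look at the start is the gap between C8 and C1, beside the bond that still ties C1 to N7: 1% into the stretch of the path in which the bonds change, the electronic energy at B3LYP-D3(BJ)/def2-SVP in the gas phase stands at 22.6 kcal/mol above the minimum at the reactant end of the path; C1-C8 is 2.56 Å long (bond order 0.02), N7-C1 is 1.43 Å long (0.97).

Next comes the top of the hill. The calculation finds a barrier of 54.9 kcal/mol in electronic energy above the minimum at the reactant end of the path at B3LYP-D3(BJ)/def2-SVP in the gas phase. On the same geometries the second method yields a barrier of 57.1 kcal/mol in electronic energy above the minimum at the reactant end of the path at ωB97M-V/def2-TZVP//B3LYP-D3(BJ)/def2-SVP in the gas phase. Concerning the height, the blind forecast of 36.0 kcal/mol for the barrier in electronic energy above the minimum at the reactant end of the path at B3LYP-D3(BJ)/def2-SVP in the gas phase lies 18.9 kcal/mol under the calculated value.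

Where on the path does that top lie? The transition state comes at 44% of the stretch of the path in which the bonds change. The blind forecast that the transition state would be central holds: judged by how far the bond changes have come, the transition state is central.

Past the top, look at the same two bonds again, on the product side of the hill: 77% into the stretch of the path in which the bonds change, the electronic energy at B3LYP-D3(BJ)/def2-SVP in the gas phase stands at 36.4 kcal/mol above the minimum at the reactant end of the path; C1-C8 is 1.62 Å long (bond order 0.91), N7-C1 is 1.90 Å long (0.26).

Now the sequence of the two bonds. The blind forecast that C1-C8 would change before N7-C1 along the path has the numbers leaning in its favour: past the top they put C1-C8 ahead, though not by enough on every measure for a firm call. As for the shape of the path as a whole, the forecast that the path would run in two stages does not hold: along the path the bonds change in one stage.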